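What can be read off the structures before any energy is known? The diene `[CH2:9]=[CH:5][C:2](=[CH2:4])Cl` carries a chlorine on C2, an inner carbon, and both of its ends, C9 and C4, are plain methylene groups. The aldehyde `[O:6]=[CH:3]C1CC1` has a cyclopropyl ring on C3, next to O6. To reach `Cl[C:2]1=[CH:5][CH2:9][C@H:3](C2CC2)[O:6][CH2:4]1`, C9-C3 forms and C4-O6 forms, C2-C4, C9-C5 and C3-O6 drop to single bonds, and C5-C2 rises to a double bond. At the transition state the reacting atoms make a ring of six, in the endo shape.

How hard should this be? The forecaster reasoned that a plain aldehyde would be a poor partner for such a diene, since its carbon-oxygen double bond was thought to be strong. It reasoned that the chlorine would do little for the diene, and that the cyclopropyl group would mostly get in the way. The barrier should therefore be high. The forecaster expected energy to be released, but less than when a ring of carbons alone is closed.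

A barrier means nothing until its terms are fixed: energies are given in electronic energy at ωB97M-V/def2-TZVP//B3LYP-D3(BJ)/def2-SVP in the gas phase, unless something else is named, and a barrier is counted from the separated molecules. On those terms the saddle point has a barrier in electronic energy above the separated molecules at ωB97M-V/def2-TZVP//B3LYP-D3(BJ)/def2-SVP in the gas phase that comes to 29.9 kcal/mol. On the height of the climb, the blind forecast of 28.0 kcal/mol for the barrier in electronic energy above the separated molecules at ωB97M-V/def2-TZVP//B3LYP-D3(BJ)/def2-SVP in the gas phase was 1.9 kcal/mol too low, which counts as a hit. The blind forecast of -20.0 kcal/mol for the reaction energy in electronic energy between the separate, relaxed molecules of the two sides at ωB97M-V/def2-TZVP//B3LYP-D3(BJ)/def2-SVP in the gas phase was 5.2 kcal/mol too high.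

Which kind of energy is meant? Going from electronic energy to electronic energy with zero-point energy at B3LYP-D3(BJ)/def2-SVP in the gas phase raises the barrier, counted from the separated molecules, by 1.8 kcal/mol. Next, going from electronic energy to enthalpy at B3LYP-D3(BJ)/def2-SVP in the gas phase moves the barrier, counted from the separated molecules, by 0.9 kcal/mol, which counts as about the same. The free energy of activation is the free energy of the saddle point minus that of the starting molecules, thermal and entropic terms included. For this step the calculation gives a barrier in free energy (harmonic, 1 atm) above the separated molecules at ωB97M-V/def2-TZVP//B3LYP-D3(BJ)/def2-SVP in the gas phase that comes to 44.9 kcal/mol. With the low modes treated otherwise one finds a barrier in free energy (low modes after Grimme, 1 atm) above the separated molecules at ωB97M-V/def2-TZVP//B3LYP-D3(BJ)/def2-SVP in the gas phase that comes to 45.4 kcal/mol. The other standard state leads to a barrier in free energy (harmonic, 1 M) above the separated molecules at ωB97M-V/def2-TZVP//B3LYP-D3(BJ)/def2-SVP in the gas phase that comes to 43.0 kcal/mol.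

What does the level of theory do to the same geometries? With the saddle point and the minima on both sides kept as optimised at B3LYP-D3(BJ)/def2-SVP, the barrier in electronic energy above the separated molecules in the gas phase comes to 25.1 kcal/mol at B3LYP-D3(BJ)/def2-SVP, 24.2 kcal/mol at B3LYP-D3(BJ)/6-31G(d), 28.3 kcal/mol at B3LYP-D3(BJ)/def2-TZVP, 29.5 kcal/mol at ωB97X-D/6-311+G(d,p) and 29.9 kcal/mol at ωB97M-V/def2-TZVP. Against the geometry's own level, in electronic energy in the gas phase, the change from B3LYP-D3(BJ)/def2-SVP to B3LYP-D3(BJ)/def2-TZVP//B3LYP-D3(BJ)/def2-SVP raises the barrier, counted from the separated molecules, by 3.2 kcal/mol. Likewise, in electronic energy in the gas phase, the change from B3LYP-D3(BJ)/def2-SVP to ωB97X-D/6-311+G(d,p)//B3LYP-D3(BJ)/def2-SVP raises the barrier, counted from the separated molecules, by 4.4 kcal/mol.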